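Take the reaction as drawn, and look first at what sits on the atoms that react: `[CH:5]#[N+:7][NH-:8].C/[CH:4]=[CH:2]\C#N>>C[C@@H:4]1[NH:8][N:7]=[CH:5][C@@H:2]1C#N`. As drawn, from left to right, this step is a 1,3-dipolar cycloaddition of a nitrile imine to an alkene.

Which atoms of the left-hand molecule take part? All three of its chain: C5, N7 and N8. C5 carries one hydrogen, and a triple bond joins it to N7. N7 bears the formal plus charge and has no substituent. N8, joined to N7 by a single bond, bears the formal minus charge and one hydrogen. So each end of this chain carries a hydrogen, and you find no other group anywhere on the molecule.

And the alkene? Its double bond joins C2 and C4. C4 bears a methyl group and one hydrogen; C2 bears a cyano group and one hydrogen. As drawn, the methyl group and the cyano group stand on the same side of the double bond. The triple bond inside the cyano group is there unchanged on the right of the arrow.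

Which end meets which? Read the labels: C5 is joined to C2, and N8 to C4. So two bonds form, C5-C2 and N8-C4. The carbon end of the chain meets the alkene carbon with the cyano group, and the nitrogen end meets the alkene carbon with the methyl group. What becomes of the multiple bonds? C5-N7 drops to a double bond, and C2-C4 drops to a single bond.

The product is a neutral five-membered ring, closed by the two new bonds. N8 now bears its hydrogen and two ring neighbours, and C2 and C4 are drawn as stereocentres.

B3LYP-D3(BJ)/def2-SVP, gas phase, for energies, geometries and harmonic frequencies alike; in this class two molecules meet at the saddle point, and both barriers count from the separated molecules. Vibrations keep half a quantum each even at absolute zero: the zero-point energy; its change on the way to the saddle point goes into the barrier. The barrier goes from 4.0 kcal/mol in electronic energy to 5.5 kcal/mol with zero-point energy: by +1.5 kcal/mol. In the 176 reactions counted for this class the median correction is +1.4 kcal/mol, four in five from +0.8 kcal/mol to +1.6 kcal/mol. For a further reaction of the class: its electronic barrier plus 1.4 kcal/mol, margin 0.6 kcal/mol: enough in at least four of five counted reactions. Here: 5.4 kcal/mol by the sum, 5.5 kcal/mol by the calculation: 0.1 kcal/mol apart, inside the margin.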